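A: The forecaster saw the structures, the bonds that change, the level and the medium. It saw no number of the calculation. The step as drawn is `C[O:3][CH:6](N)[NH:7][CH:2](C)C>>[H]/[N:7]=[CH:6]/N.C[O:3][CH:2](C)C`.

B: What can be read off the drawing?

A: O3 sits on C6 and ends up on C2, and N7 leaves C2 and stays on C6. C2-O3 forms, C2-N7 and C6-O3 break, and C6-N7 rises to a double bond. The reacting atoms C2, O3, C6 and N7 make a ring of four atoms at the transition state.

B: What did the forecaster make of that ring?

A: The forecaster reasoned that a shift of a heteroatom around four centres would be costly. It reasoned that orbital overlap around such a ring would be poor.

B: Did it look for any relief from the substituents?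

A: It thought that both nitrogens at C6 could share the positive charge as C6-O3 lengthened. The forecaster expected the departure of oxygen to be the easier part of the process. It judged that the two methyl groups on C2 would ease the positive character there. The forecaster concluded that the step would stay costly all the same.

B: And the lengths of the two carbon-oxygen bonds?

A: The forecaster expected C2-O3 to lag slightly at a secondary carbon. It expected C6-O3 to be stretched and the new bond at C2 to be longer still.

B: The look of the transition state?

A: It reasoned that bond breaking and bond making would be about equally advanced. The forecaster concluded that the transition state would be central on the path.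

B: Then to the calculation. What characterises the saddle point?

A: The optimised structure has a single imaginary frequency of 503i cm-1.

B: How high does it stand?

A: Energies are given in electronic energy at ωB97M-V/def2-TZVP//B3LYP-D3(BJ)/def2-SVP in the gas phase, unless something else is named, and a barrier is counted from the minimum at the reactant end of the path. In the calculation, the barrier in electronic energy above the minimum at the reactant end of the path in the gas phase, always with the saddle point and the minima on both sides as optimised at B3LYP-D3(BJ)/def2-SVP, comes to 79.3 kcal/mol at B3LYP-D3(BJ)/def2-SVP, 90.8 kcal/mol at M06-2X/def2-TZVP and 86.2 kcal/mol at ωB97M-V/def2-TZVP. The blind forecast of 43.0 kcal/mol for the barrier in electronic energy above the minimum at the reactant end of the path at ωB97M-V/def2-TZVP//B3LYP-D3(BJ)/def2-SVP in the gas phase was 43.2 kcal/mol too low.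

B: And the two ends of the path?

A: For them the calculation has a reaction energy in electronic energy between the minima at the two ends of the path at ωB97M-V/def2-TZVP//B3LYP-D3(BJ)/def2-SVP in the gas phase that comes to 0.3 kcal/mol.

B: What about the bond that O3 leaves?

A: For C6-O3 the optimised structures have a C6-O3 distance of 1.45 Å at the reactant end of the path and then a C6-O3 distance of 2.04 Å at the transition state. The forecast of 1.95 Å for C6-O3 was 0.09 Å too short, which counts as a hit.

B: And the bond that O3 makes?

A: The path ends with a C2-O3 distance of 1.44 Å at the product end of the path, and the saddle point holds a C2-O3 distance of 2.26 Å at the transition state. The forecast of 2.05 Å for C2-O3 was 0.21 Å too short.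

B: C2-N7?

A: That bond has a C2-N7 distance of 1.47 Å at the reactant end of the path and then a C2-N7 distance of 2.31 Å at the transition state.

B: How far has each bond come?

A: One convention for this: the charges are IAO charges and the bond orders are of Wiberg's kind, in the IAO basis, at B3LYP-D3(BJ)/def2-SVP. The saddle point carries a C2-O3 bond order of 0.32 at the transition state, a C6-O3 bond order of 0.26 and a C2-N7 bond order of 0.35. For the link between C6 and N7 it carries a C6-N7 bond order of 1.49. C2-O3 has made 35% of its change in bond order, and C6-O3 has made 70% of its change in bond order. C2-N7 has made 65% of its change in bond order. Bond breaking thus runs ahead of bond making, whereas the forecaster had expected them to be about equally advanced. On average the three forming and breaking bonds stand at 57% of their change in bond order. The blind forecast that the transition state would be central holds: the saddle point is central.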